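Notes to self on the step `FC(F)(F)[C:6]([CH:4]=[CH2:8])=[CH2:9].C[N:1]=[O:7]>>C[N:1]1[CH2:8][CH:4]=[C:6](C(F)(F)F)[CH2:9][O:7]1`. Start with who sits where. The diene `[CH2:8]=[CH:4][C:6](=[CH2:9])C(F)(F)F` carries a trifluoromethyl group on C6, an inner carbon; C4 next to it bears only hydrogen, and both ends, C8 and C9, are plain methylene carbons. The partner `C[N:1]=[O:7]` has a methyl group on N1 and nothing on O7. Going to `C[N:1]1[CH2:8][CH:4]=[C:6](C(F)(F)F)[CH2:9][O:7]1`, C8-N1 forms and C9-O7 forms. C4-C6 rises to a double bond. C8-C4 drops to a single bond, C6-C9 drops to a single bond, and N1-O7 drops to a single bond. The reacting atoms form a ring of six at the saddle point, and the path treated is the exo one.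

What would one guess with only the drawings? The forecaster reasoned that the nitrogen-oxygen double bond is weak and polarised, so that this partner should react readily. It thought that the trifluoromethyl group pulls electron density out of the diene and should push the barrier up somewhat against a plain diene. For the reaction energy, the forecaster argued that trading two pi bonds for two sigma bonds should release energy. It expected the weak nitrogen-oxygen single bond and the lost conjugation of the diene to temper that release.

Convention before any number: barriers are counted from the separated molecules; unless something else is named they are given in electronic energy, in the gas phase, at ωB97M-V/def2-TZVP//B3LYP-D3(BJ)/def2-SVP. For this saddle point the calculation finds a 20.9 kcal/mol barrier in electronic energy above the separated molecules at ωB97M-V/def2-TZVP//B3LYP-D3(BJ)/def2-SVP in the gas phase. On the height of the climb, the blind forecast of 13.5 kcal/mol for the barrier in electronic energy above the separated molecules at ωB97M-V/def2-TZVP//B3LYP-D3(BJ)/def2-SVP in the gas phase came out 7.4 kcal/mol too low. Product side next, where the computed result is a reaction energy in electronic energy between the separate, relaxed molecules of the two sides at ωB97M-V/def2-TZVP//B3LYP-D3(BJ)/def2-SVP in the gas phase that comes to -37.8 kcal/mol. The blind forecast of -29.0 kcal/mol for the reaction energy in electronic energy between the separate, relaxed molecules of the two sides at ωB97M-V/def2-TZVP//B3LYP-D3(BJ)/def2-SVP in the gas phase came out 8.8 kcal/mol too high.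

Now the same geometries with other levels on top: the barrier in electronic energy above the separated molecules in the gas phase, always with the saddle point and the minima on both sides as optimised at B3LYP-D3(BJ)/def2-SVP, comes to 10.7 kcal/mol at B3LYP-D3(BJ)/def2-SVP, 16.4 kcal/mol at B3LYP/6-31G(d), 17.5 kcal/mol at M06-2X/6-31G(d), 16.4 kcal/mol at ωB97X-D/def2-SVP and 20.9 kcal/mol at ωB97M-V/def2-TZVP. Read as shifts against the geometry's own level, going from B3LYP-D3(BJ)/def2-SVP to B3LYP/6-31G(d)//B3LYP-D3(BJ)/def2-SVP, in electronic energy in the gas phase, raises the barrier, counted from the separated molecules, by 5.7 kcal/mol. Likewise, going from B3LYP-D3(BJ)/def2-SVP to ωB97X-D/def2-SVP//B3LYP-D3(BJ)/def2-SVP, in electronic energy in the gas phase, raises the barrier, counted from the separated molecules, by 5.7 kcal/mol. For the remaining functional, going from B3LYP-D3(BJ)/def2-SVP to M06-2X/6-31G(d)//B3LYP-D3(BJ)/def2-SVP, in electronic energy in the gas phase, raises the barrier, counted from the separated molecules, by 6.9 kcal/mol.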